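Isopropyl member: `Brc1ccc([CH2:8][OH:1])cc1.CC(C)[CH:9]=[O:3]>>Brc1ccc([CH:8]=[O:1])cc1.CC(C)[CH2:9][OH:3]`

Methyl member: `Brc1ccc([CH2:8][OH:1])cc1.C[CH:9]=[O:3]>>Brc1ccc([CH:8]=[O:1])cc1.C[CH2:9][OH:3]`

The two reactions drawn here belong to one class: read from left to right, each is an uncatalysed transfer of two hydrogens from an alcohol to a carbonyl group.

Single change between the two: the group on C9. The isopropyl member has an isopropyl group there, the methyl member a methyl group, and that group is bonded directly to C9, an atom that takes on a new bond in the reaction. Everything else in the two drawings is the same.

The alcohol, shared by both members, is a benzyl alcohol with bromine para to the side chain: C8 is the benzylic carbon, carrying H8 and O1, and O1 carries H1. The carbonyl partner is an aldehyde, with C9 doubly bonded to O3: isobutyraldehyde in the isopropyl member, acetaldehyde in the methyl member.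

Bond changes, the same for both: H8-C9 and H1-O3 form, H8-C8 and O1-H1 break. C8-O1 rises to a double bond and C9-O3 drops to a single bond. Worth keeping straight: H8 passes from carbon to carbon, H1 from oxygen to oxygen.

Products: the alcohol has become para-bromobenzaldehyde in both members; the aldehyde has become isobutyl alcohol in the isopropyl member and ethanol in the methyl member.

The energies in both media rest on the geometries optimised in the gas phase; at 1.0 kcal/mol or less a gap counts as too close to call; the barriers are given in electronic energy, all of them at B3LYP-D3(BJ)/def2-SVP; both members' barriers are counted from the separated molecules.

The isopropyl member's barrier stands at 16.3 kcal/mol and the methyl member's at 17.4 kcal/mol in the gas phase: the two lie 1.1 kcal/mol apart, and the isopropyl member has the lower barrier.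

For the isopropyl member the barrier in a conductor-like polarizable continuum model of toluene is 17.7 kcal/mol, for the methyl member it is 18.8 kcal/mol, a gap of 1.1 kcal/mol with the isopropyl member as the lower.

The barriers move by +1.4 kcal/mol for the isopropyl member and by +1.4 kcal/mol for the methyl member between the gas phase and the conductor-like model of toluene; the gap, the methyl member's barrier less the isopropyl member's, stays at +1.1 kcal/mol: unchanged to the tenth.

For the 257 pairs counted in this class, which 234 reactions make up, a gap moves by 0.2 kcal/mol in the median where a barrier moves by 1.4 kcal/mol (sizes alone), and by 0.5 kcal/mol or less in eight pairs of ten; of the 139 pairs with a called gap in the gas phase the order is the same in the conductor-like model of toluene for 124, the other way round for none and too close to call for 15; this pair is among those counted.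

Should a further pair of this class come up, the gap in the conductor-like model of toluene is usually found within 0.5 kcal/mol of the gap in the gas phase; the barriers themselves move at least twice as far: 1.4 kcal/mol in the median against 0.2 kcal/mol; these numbers are on the change of medium alone, not on how true the continuum model is.

This pair's gap moves by 0.0 kcal/mol, within the allowance of 0.5 kcal/mol; and the order stands: the lower barrier is the isopropyl member's in the gas phase and in the conductor-like model of toluene.

How often such an estimate holds was counted on some computed cases of the class; for further cases it may hold less often.

With the geometries unchanged, a better level, ωB97M-V/def2-TZVP, gives gas-phase barriers of 25.4 kcal/mol for the isopropyl member and 26.7 kcal/mol for the methyl member.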